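`CC[N+:1](=[CH2:9])[O-:6].CO/[CH:2]=[CH:7]/C#N`

Ring of atoms to keep in view: C9, N1 and O6 from the one molecule, C2 and C7 from the other, five atoms in all. The reaction as drawn: `CC[N+:1](=[CH2:9])[O-:6].CO/[CH:2]=[CH:7]/C#N>>CC[N:1]1[CH2:9][C@@H:7](C#N)[C@H:2](OC)[O:6]1`. As drawn, from left to right, this step is a 1,3-dipolar cycloaddition of a nitrone to an alkene.

Reading the left side: N1 carries the ethyl group and the formal plus charge, is double-bonded to the methylene carbon C9 and single-bonded to O6, which has the formal minus charge. In the partner, C2 and C7 share the double bond; C2 bears the methoxy group, C7 bears the cyano group, and the two groups are drawn trans across it.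

On the right side both formal charges are gone and a five-membered ring stands, running N1, C9, C7, C2, O6 and back to N1. N1 keeps its ethyl group. C2 now has two oxygens on it, O6 and the methoxy oxygen, and C7 keeps the cyano group, so both carbons are stereocentres in the drawing.

Two bonds form: C9-C7 joins the methylene end to the cyano-bearing carbon, and O6-C2 joins the oxygen to the methoxy-bearing carbon. C9-N1 drops to a single bond, and C7-C2 drops to a single bond. The path in the calculation is the endo one, with the cyano group as reference group.

Conventions for these notes: here the level is B3LYP-D3(BJ)/def2-SVP in the gas phase, energies are told in electronic energy and a barrier is measured from the complex of the two partners, save where something else is named. For the bonds, charges are IAO charges and bond orders are Wiberg bond orders in the IAO basis.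

The atoms to watch are C9 and C7, then O6 and C2. The point at 26% of the stretch of the path in which the bonds change has an electronic energy at B3LYP-D3(BJ)/def2-SVP in the gas phase of 9.6 kcal/mol above the complex of the two partners, with 2.46 Å for C9-C7 (bond order 0.13), 2.24 Å for O6-C2 (0.17).

Where does the transition state lie? 49% of the stretch of the path in which the bonds change lies before the transition state. How far have the bond changes come at that saddle point? Judged by how far the bond changes have come, the transition state is early. How high is it? The calculation gives a barrier that comes to 14.4 kcal/mol above the complex of the two partners, in electronic energy at B3LYP-D3(BJ)/def2-SVP in the gas phase. Next to that stands a barrier that comes to 15.7 kcal/mol above the complex of the two partners, in electronic energy at ωB97M-V/def2-TZVP//B3LYP-D3(BJ)/def2-SVP in the gas phase. The path runs in one stage.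

Back to C9 and C7, then O6 and C2. The point at 76% of the stretch of the path in which the bonds change has an electronic energy at B3LYP-D3(BJ)/def2-SVP in the gas phase of 3.2 kcal/mol above the complex of the two partners, with 1.81 Å for C9-C7 (bond order 0.76), 1.75 Å for O6-C2 (0.68). At 76% of that stretch the path is not yet at its end: the energy there lies 20.2 kcal/mol above the minimum at the product end of the path. The step comes with a -17.0 kcal/mol reaction energy between the minima at the two ends of the path, in electronic energy at B3LYP-D3(BJ)/def2-SVP in the gas phase.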